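`CC(C)[C:3]#[N+:4][CH-:8][C:6](C#N)=[CH2:1]`

An isopropyl group sits on C3, and a cyano group sits on C6, next to the methylene end C1: `CC(C)[C:3]#[N+:4][CH-:8][C:6](C#N)=[CH2:1]>>CC(C)[C:3]1=[N:4][CH:8]=[C:6](C#N)[CH2:1]1`. The step drawn here, read from left to right, is a 1,5-electrocyclisation of a C-vinyl nitrile ylide. The reactant is an open chain of five atoms, C3, N4, C8, C6 and C1, and it carries two formal charges: plus on N4 and minus on C8, a carbon with one hydrogen. C3 is joined to N4 by a triple bond, N4 to C8 by a single bond, C8 to C6 by a single bond, and C6 to C1 by a double bond. C3 bears no hydrogen, and C1 bears two. The product is a neutral five-membered ring of four carbons and one nitrogen. The one new bond is C3-C1, which joins the two ends of the chain and closes the ring. No bond breaks outright. C3-N4 is drawn as a triple bond on the reactant side and as a double bond on the product side. C8-C6 rises to a double bond, and C6-C1 drops to a single bond. The formal charges on N4 and C8 are gone from the product. By reaction energy is meant the difference between the reactant and the product, each at its lowest located minimum; electronic energies in the gas phase are used throughout; the geometries come from B3LYP-D3(BJ)/def2-SVP and stay the same at both levels. For this step the calculation gives a reaction energy of -43.1 kcal/mol at B3LYP-D3(BJ)/def2-SVP and of -52.1 kcal/mol at ωB97M-V/def2-TZVP; the shift is -9.0 kcal/mol. Within the class, over 145 counted steps, shifts run from -9.8 kcal/mol to -7.4 kcal/mol in eight cases of ten, with a median of -8.9 kcal/mol; this step is among those counted and lies inside that span. For a further step of this class, its reaction energy at B3LYP-D3(BJ)/def2-SVP less 8.9 kcal/mol stands for the one at ωB97M-V/def2-TZVP, give or take 1.5 kcal/mol (how far that span reaches from its median); it is the shift's spread that the margin measures: how near either level comes to the true value is another matter. This step by the rule: -43.1 kcal/mol less 8.9 kcal/mol comes to -52.0 kcal/mol, against -52.1 kcal/mol at ωB97M-V/def2-TZVP, a gap of 0.1 kcal/mol, inside the margin; the rule aside, 9.0 kcal/mol separates the value at B3LYP-D3(BJ)/def2-SVP from the value at ωB97M-V/def2-TZVP.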